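Given `[H]/[N:2]=[CH:4]/O.N[CH:1]=[O:5]>>N[CH:1]1[O:5][CH:4](O)[NH:2]1`, what separates this step's barrier in two kinds of calculation, where does the step stand among its class, and what allowance belongs to a next step of that class? The bonds to be made are C1-N2 and O5-C4, while C1-O5 and C4-N2 each drop to a single bond. The class of this step gathers steps that start from two molecules, drawn from a public data set and recomputed alike, in each of which, as here, a carbon-nitrogen bond forms, a carbon-oxygen bond forms, a carbon-nitrogen double bond becomes a single bond and a carbon-oxygen double bond becomes a single bond. The sorting looks at the changing bonds and at which of them share an atom, at nothing beyond in the molecules; the members hold up to 9 non-hydrogen atoms. One molecule, `[H]/[N:2]=[CH:4]/O`, is formimidic acid: N2 carries one hydrogen and is double-bonded to C4, and C4 carries a hydroxyl group and a hydrogen. The other, `N[CH:1]=[O:5]`, is formamide: C1 carries an amino group and a hydrogen and is double-bonded to O5, which bears nothing else. At the saddle point the reacting atoms C1, N2, C4 and O5 form a ring of four atoms. The product, `N[CH:1]1[O:5][CH:4](O)[NH:2]1`, is a saturated four-membered ring with two new bonds: C1 now bears the amino group, a hydrogen and both ring heteroatoms, C4 bears the hydroxyl group, a hydrogen and both ring heteroatoms, N2 is an amine nitrogen with its hydrogen, and O5 is an ether oxygen. Both barriers are electronic energies in the gas phase, counted from the separated molecules, on geometries from B3LYP-D3(BJ)/def2-SVP. At B3LYP-D3(BJ)/def2-SVP this step's barrier is 45.9 kcal/mol, at ωB97M-V/def2-TZVP 46.2 kcal/mol: a move by +0.3 kcal/mol. Its class, 88 steps computed alike, has a median of +1.0 kcal/mol for that change, with eight of ten from -0.4 kcal/mol to +2.4 kcal/mol: this step lies inside that span. A median move of +1.0 kcal/mol is less than the scatter around it: the allowance counts for more than the median; for a next step computed alike expect the barrier at ωB97M-V/def2-TZVP within 1.4 kcal/mol of its barrier at B3LYP-D3(BJ)/def2-SVP plus the class's median: of the steps counted, eight of ten or more bear that out. With nothing added this step's barriers at B3LYP-D3(BJ)/def2-SVP and at ωB97M-V/def2-TZVP lie 0.3 kcal/mol apart; the sum with the median, 46.9 kcal/mol, is 0.7 kcal/mol off, within the allowance; for this one step adding the median widens the miss. This step is one of the 88 steps counted.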